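How high is the barrier for `C[B:9](C)[CH2:5]/[CH:2]=[CH:8]/C(F)(F)F>>C[B:9](C)[C@H:8](C(F)(F)F)[CH:2]=[CH2:5]`, and what does its transition state look like?

Let us take that slowly, and begin with what a forecaster could see before any calculation: the two structures, the bonds that change, the level and the medium. It could see no number. On the left, B9 carries two methyl groups and is bonded to C5, a methylene end. C5 is joined to C2, and C2 is joined by a double bond to C8, which bears the trifluoromethyl group. On the right, B9 stands on C8, and the double bond lies between C2 and C5, with C5 now a terminal methylene. At boron, B9-C8 forms and B9-C5 breaks. Along the chain, C5-C2 rises to a double bond and C2-C8 drops to a single bond.

As drawn, from left to right, this step is a 1,3-borotropic shift of an allylboron compound.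

From these structures alone, the forecaster pictured the empty p orbital on boron reaching over the allyl π system. The forecaster expected the bond to C5 to be traded for the bond to C8 in a four-center, suprafacial arrangement, with boron roughly midway between the two end carbons. The forecaster reasoned that no bond would be fully broken before the new one formed. The forecaster argued that the trifluoromethyl group on C8 would pull electron density out of the π system. That pull should weaken the donation into the empty boron orbital, and the barrier should be somewhat higher for it. The forecaster expected both bonds to boron to stay long at the transition state, and it expected B9-C8 to be a little shorter than B9-C5. The forecaster judged the transition state central on account of that near-symmetric four-center geometry.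

Now to the calculation. Energies are given in electronic energy at ωB97M-V/def2-TZVP//B3LYP-D3(BJ)/def2-SVP in the gas phase, unless something else is named, and a barrier is counted from the reactant at its lowest located minimum. For this step it gives a barrier of 13.2 kcal/mol in electronic energy above the reactant at its lowest located minimum at ωB97M-V/def2-TZVP//B3LYP-D3(BJ)/def2-SVP in the gas phase. The blind forecast of 17.0 kcal/mol for the barrier in electronic energy above the reactant at its lowest located minimum at ωB97M-V/def2-TZVP//B3LYP-D3(BJ)/def2-SVP in the gas phase was 3.8 kcal/mol too high.

The path has a single stage, and its saddle point carries a single imaginary frequency of 228i cm-1.

Next come the two bonds to boron. The bond that breaks starts from a B9-C5 distance of 1.60 Å at the reactant end of the path. The optimised saddle point has a B9-C5 distance of 1.79 Å at the transition state. The forecast of 2.13 Å for B9-C5 was 0.34 Å too long.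

The product side of the path has a B9-C8 distance of 1.60 Å at the product end of the path, and the saddle point has a B9-C8 distance of 1.89 Å at the transition state. The forecast of 2.08 Å for B9-C8 was 0.19 Å too long.

Side by side, B9-C5 at the transition state, 1.79 Å, is shorter than B9-C8, 1.89 Å. The forecast that B9-C8 would be the shorter of the two does not hold. B9-C8 makes up 65% of the stretching of the two forming and breaking bonds in the imaginary mode, and B9-C5 makes up 35% of the stretching of the two forming and breaking bonds in the imaginary mode.

That leaves the question of how far each bond has come. Charges are IAO charges and bond orders are Wiberg bond orders in the IAO basis, at B3LYP-D3(BJ)/def2-SVP. Along the carbon chain the saddle point shows a bond order of 1.25 for C5-C2 at the transition state and a bond order of 1.29 for C2-C8. At boron it shows a bond order of 0.51 for B9-C8 and a bond order of 0.62 for B9-C5. B9-C8 has made 55% of its change in bond order, and B9-C5 has made 37% of its change in bond order. The two forming and breaking bonds have made 46% of their change in bond order on average, with a synchronicity of 0.81 at the transition state. On the look of the saddle point, the blind forecast that the transition state would be central holds: the saddle point is central.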